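`C[Si](C)(C)/[CH:4]=[CH:8]\[O:5][CH2:6]/[CH:3]=[CH:7]/C`

What happens to the barrier and the transition state of this rearrangement when the trimethylsilyl group on C4 is replaced by a methoxy group? The two reactions are `C[Si](C)(C)/[CH:4]=[CH:8]\[O:5][CH2:6]/[CH:3]=[CH:7]/C>>C[Si](C)(C)[C@H:4]([C@@H:7](C)[CH:3]=[CH2:6])[CH:8]=[O:5]` and `CO/[CH:4]=[CH:8]\[O:5][CH2:6]/[CH:3]=[CH:7]/C>>CO[C@H:4]([C@@H:7](C)[CH:3]=[CH2:6])[CH:8]=[O:5]`. In both reactants C4 and C8 share a double bond, O5 joins C8 to C6, and C3 and C7 share a second double bond. The varied group sits on C4, an atom that gains a bond, and a methyl group sits on C7, the atom at the other end of that new bond. C4-C7 forms and O5-C6 breaks. C8-O5 and C6-C3 rise to double bonds, while C4-C8 and C3-C7 drop to single bonds. The reacting atoms form a ring of six atoms, a boat.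

The forecaster reasoned that the oxygen lone pair of the methoxy group would conjugate with the C4-C8 pi system and would help to delocalise the charge developing as O5-C6 lengthened. The forecaster thought that the trimethylsilyl group would offer less electronic help, and that its size would bring it close to the methyl group on C7 and the hydrogens on C6 at a cost in energy. The forecaster concluded that the methoxy member would have the lower barrier, and it guessed a size for the gap as well.

Unless something else is named, an energy here is an electronic energy at ωB97M-V/def2-TZVP on geometries from B3LYP-D3(BJ)/def2-SVP in the gas phase, and a barrier is counted from the reactant at its lowest located minimum. The blind forecast that the methoxy member would have the lower barrier holds: the barrier in electronic energy above the reactant at its lowest located minimum at ωB97M-V/def2-TZVP//B3LYP-D3(BJ)/def2-SVP in the gas phase for the methoxy member, 33.8 kcal/mol, is lower than that for the trimethylsilyl member, 37.7 kcal/mol. As for the width of the gap, the blind forecast of 3.0 kcal/mol for the gap by which the methoxy member would lie below the other, both barriers taken in electronic energy above the reactant at its lowest located minimum at ωB97M-V/def2-TZVP//B3LYP-D3(BJ)/def2-SVP in the gas phase, came out 0.9 kcal/mol too small, which counts as a hit. The barrier in electronic energy above the reactant at its lowest located minimum at ωB97M-V/def2-TZVP//B3LYP-D3(BJ)/def2-SVP in the gas phase of the trimethylsilyl member lies 3.9 kcal/mol above that of the methoxy member.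

The transition states come next, bond by bond. The group stands on C4. The bond to ask about next is C4-C7. Bond orders are Wiberg bond orders in the IAO basis, at B3LYP-D3(BJ)/def2-SVP. The optimised structures have 2.52 Å for C4-C7 and 2.03 Å for O5-C6 at the transition state of the trimethylsilyl member, and 2.53 Å for C4-C7 and 2.13 Å for O5-C6 at the transition state of the methoxy member. The two members are about the same in the C4-C7 distance and the mean share of their change in bond order that the two forming and breaking bonds have made, all at the transition state. For the bond that breaks, O5-C6 at the transition state of the methoxy member, 2.13 Å, is longer than that bond at the transition state of the trimethylsilyl member, 2.03 Å.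

Now the two bonds inside each member. At the transition state of the trimethylsilyl member, C4-C7 is less advanced than O5-C6, and at the transition state of the methoxy member, O5-C6 is further along than C4-C7. How evenly do they change? The synchronicity at the transition state of the methoxy member, 0.51, is smaller than that at the transition state of the trimethylsilyl member, 0.57. The transition state is central in both members.

Where does the step end? The reaction energy in electronic energy between the separate, relaxed molecules of the two sides at ωB97M-V/def2-TZVP//B3LYP-D3(BJ)/def2-SVP in the gas phase for the trimethylsilyl member, -13.8 kcal/mol, is higher than that for the methoxy member, -18.5 kcal/mol.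

Does the O5-C6 distance at the transition state go along with the barrier here?

In this pair the lower barrier in electronic energy above the reactant at its lowest located minimum at ωB97M-V/def2-TZVP//B3LYP-D3(BJ)/def2-SVP in the gas phase goes with the longer O5-C6 distance at the transition state.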